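Look at the reactant `[H]/N=[C:3](\C)[CH2:1]O[C:4](=O)[NH2:6]` and read off what sits around the reacting atoms. C1 is a methylene carbon, bonded to the imine carbon C3 on one side and to an oxygen on the other. That oxygen leads to C4, a carbonyl carbon, which also holds the amino nitrogen N6. C3 carries a methyl group and is doubly bonded to a nitrogen that bears one hydrogen.

What has to happen to reach `O=[C:4]1O[CH2:1]1` and `[H]/N=[C:3](\C)[NH2:6]`? Two bonds break and two bonds form. C1-C3 breaks and C4-N6 breaks; C1-C4 forms and C3-N6 forms. You can see that the amino group and the methylene carbon trade partners. In the small product a ring of three atoms is drawn, made of the methylene carbon, the carbonyl carbon and the oxygen between them. The other product has the amino group on the imine carbon. At the saddle point the reacting atoms C1, C3, N6 and C4 form a ring of four atoms.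

Now for the energies, and you need the convention before any of them: what follows is electronic energy at B3LYP-D3(BJ)/def2-SVP in the gas phase wherever nothing else is named, with each barrier counted from the minimum at the reactant end of the path. The saddle point and the minima on both sides of it were optimised at B3LYP-D3(BJ)/def2-SVP; every other level is a single point on those geometries. How high is the barrier of this exchange, and how far does the number differ from level to level?

For the climb to the saddle point, the barrier in electronic energy above the minimum at the reactant end of the path in the gas phase, always with the saddle point and the minima on both sides as optimised at B3LYP-D3(BJ)/def2-SVP, comes to 92.2 kcal/mol at B3LYP-D3(BJ)/def2-SVP, 93.5 kcal/mol at B3LYP/def2-SVP and 92.4 kcal/mol at ωB97M-V/def2-TZVP.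

What about the energy of the whole step? The geometry's own level yields a reaction energy of 36.0 kcal/mol in electronic energy between the minima at the two ends of the path at B3LYP-D3(BJ)/def2-SVP in the gas phase. With the dispersion term left out you get a reaction energy of 33.7 kcal/mol in electronic energy between the minima at the two ends of the path at B3LYP/def2-SVP//B3LYP-D3(BJ)/def2-SVP in the gas phase. The third level returns a reaction energy of 34.7 kcal/mol in electronic energy between the minima at the two ends of the path at ωB97M-V/def2-TZVP//B3LYP-D3(BJ)/def2-SVP in the gas phase.

Now the shifts of the barrier. As for the dispersion term, at B3LYP-D3(BJ)/def2-SVP, in electronic energy, the D3(BJ) dispersion term lowers the barrier, counted from the minimum at the reactant end of the path, by 1.3 kcal/mol. And the change of level? Here going from B3LYP-D3(BJ)/def2-SVP to ωB97M-V/def2-TZVP//B3LYP-D3(BJ)/def2-SVP, in electronic energy in the gas phase, moves the barrier, counted from the minimum at the reactant end of the path, by 0.2 kcal/mol, which counts as about the same.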